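`C[N:2]1C[CH:6](C)[O:9][CH:3]1C`

A methyl group sits on each of N2, C3 and C6 in the step `C[N:2]1C[CH:6](C)[O:9][CH:3]1C>>C[CH:3]=[O:9].C[N:2]1C[CH:6]1C`. The steps classed with this one are steps that start from one molecule, taken from two public data sets and computed anew; they share one pattern of bonds with it: a carbon-nitrogen bond forms, a carbon-nitrogen bond breaks, a carbon-oxygen bond breaks and a carbon-oxygen single bond becomes a double bond. The class takes in which changing bonds share an atom and leaves out all else in a structure; in size the members go up to 10 non-hydrogen atoms. The reactant is an oxazolidine, a saturated five-membered ring that runs through N2, C3, O9, C6 and one methylene carbon, and that methylene carbon links C6 back to N2. N2 is a tertiary amine nitrogen whose three bonds go to its methyl group, the methylene carbon and C3. O9 is an ether oxygen bonded to C3 and C6. C3 stands between the nitrogen and the oxygen and bears one hydrogen besides its methyl group, and C6 likewise bears one hydrogen and its methyl group. The molecule carries no formal charge. One molecule gives two. C6-O9 breaks and C3-N2 breaks. C6-N2 forms, and C3-O9 rises to a double bond. New in the products are the three-membered aziridine ring of N2, C6 and the methylene carbon, with C6 now bearing nitrogen in place of oxygen, and the carbonyl group of acetaldehyde, in which C3 bears its methyl group and its hydrogen and O9 is bonded to C3 alone. The geometries come from B3LYP-D3(BJ)/def2-SVP; the barriers, electronic energies in the gas phase, count from the minimum at the reactant end of the path. From M06-2X/def2-TZVP to ωB97M-V/def2-TZVP this step's barrier goes from 81.8 kcal/mol to 79.9 kcal/mol: by -1.9 kcal/mol. Eight of ten of the 128 steps of its class computed alike show a move between -3.8 kcal/mol and -1.5 kcal/mol, with a median of -2.5 kcal/mol: this step lies inside that span. For a next step computed alike expect the barrier at ωB97M-V/def2-TZVP within 1.3 kcal/mol of its barrier at M06-2X/def2-TZVP plus the class's median: eight of ten or more of the counted steps lay inside. Left as it stands, this step's 81.8 kcal/mol at M06-2X/def2-TZVP lies 1.9 kcal/mol from its barrier at ωB97M-V/def2-TZVP; with the median added the sum reads 79.3 kcal/mol and misses by 0.6 kcal/mol: within the allowance. This step belongs to the 128 steps counted.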